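Start with the drawing. In `C/[N:1]=[CH:3]/C1(C)CO1` the reacting end is the carbon-nitrogen double bond C3-N1. N1 carries a methyl group. C3 carries one hydrogen and is attached to a three-membered ring of two carbons and one oxygen, at the ring carbon that also holds a methyl group; the third ring atom is a methylene carbon. The partner, `[CH2:4]=O`, is formaldehyde: C4 holds the oxygen and two hydrogens, and one of those hydrogens is H4.

Now the product, `C[N:1]([CH:4]=O)[CH2:3]C1(C)CO1`. Here N1 is bonded to C3, to its methyl group and to C4, and C4 is still a carbonyl carbon with one hydrogen left. C3 has gained H4. The three-membered ring is drawn the same on both sides.

Reading the bonds across, C3-H4 forms, N1-C4 forms, C4-H4 breaks and C3-N1 drops to a single bond, all in the same step. At the saddle point the reacting atoms C3, N1, C4 and H4 form a ring of four atoms.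

The saddle point and the minima on both sides were optimised at B3LYP-D3(BJ)/def2-SVP in the gas phase. Every other level here is a single point on those geometries. So what does this step cost at the level where its structures were found? And what does each of the other levels give on those structures, with what shift against the geometry's own level?

Barriers are counted from the separated molecules; unless something else is named they are given in electronic energy, in the gas phase, at B3LYP-D3(BJ)/def2-SVP. For the step as drawn, the calculation gives a barrier of 44.0 kcal/mol in electronic energy above the separated molecules at B3LYP-D3(BJ)/def2-SVP in the gas phase.

Next comes the level that keeps the basis set of the geometry's own level. Its single point gives a barrier of 48.6 kcal/mol in electronic energy above the separated molecules at B3LYP/def2-SVP//B3LYP-D3(BJ)/def2-SVP in the gas phase. In electronic energy in the gas phase, the change from B3LYP-D3(BJ)/def2-SVP to B3LYP/def2-SVP//B3LYP-D3(BJ)/def2-SVP raises the barrier, counted from the separated molecules, by 4.5 kcal/mol.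

The two remaining levels share a basis set with each other, a different one, so I take them as a pair. The first of the pair yields a barrier of 47.3 kcal/mol in electronic energy above the separated molecules at M06-2X/def2-TZVP//B3LYP-D3(BJ)/def2-SVP in the gas phase. In electronic energy in the gas phase, the change from B3LYP-D3(BJ)/def2-SVP to M06-2X/def2-TZVP//B3LYP-D3(BJ)/def2-SVP raises the barrier, counted from the separated molecules, by 3.3 kcal/mol.

Last of the pair, the single point on the same structures comes to a barrier of 47.9 kcal/mol in electronic energy above the separated molecules at ωB97M-V/def2-TZVP//B3LYP-D3(BJ)/def2-SVP in the gas phase. In electronic energy in the gas phase, the change from B3LYP-D3(BJ)/def2-SVP to ωB97M-V/def2-TZVP//B3LYP-D3(BJ)/def2-SVP raises the barrier, counted from the separated molecules, by 3.8 kcal/mol.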